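I start with the drawing: `C[Si:3](C)(C)[C@H:7]1[CH:5]=[CH:6][CH:1]=[C:2]1c1ccoc1>>C[Si:3](C)(C)[C@@:2]1(c2ccoc2)[CH:7]=[CH:5][CH:6]=[CH:1]1`. C7 carries the trimethylsilyl group and one hydrogen. Its ring neighbour C2 carries the furan ring. The carbon ring of the reactant has five members, and C5-C6 and C2-C1 are drawn double. On the right, silicon is bonded to C2, and C2 now holds both groups. So Si3-C2 forms and Si3-C7 breaks. C7-C5 rises to a double bond, and so does C1-C6. C2-C1 drops to a single bond, and so does C6-C5.

As drawn, from left to right, this step is a [1,5]-sigmatropic shift of a silyl group around a cyclopentadiene ring.

Now the geometries. The saddle point and the minima on both sides were optimised at B3LYP-D3(BJ)/def2-SVP, and every other level I use is a single point on those geometries. Three questions are open. How high is the barrier? What does the reaction energy come to? How far does each number shift from level to level?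

The level is B3LYP-D3(BJ)/def2-SVP in the gas phase and the energies are given in electronic energy, unless something else is named; a barrier is counted from the reactant at its lowest located minimum. The calculation places this step at a barrier of 17.7 kcal/mol in electronic energy above the reactant at its lowest located minimum at B3LYP-D3(BJ)/def2-SVP in the gas phase. For the two sides I note a reaction energy in electronic energy between the separate, relaxed molecules of the two sides at B3LYP-D3(BJ)/def2-SVP in the gas phase that comes to 6.7 kcal/mol.

I keep this functional and change the basis set. Here I find a barrier of 18.0 kcal/mol in electronic energy above the reactant at its lowest located minimum at B3LYP-D3(BJ)/def2-TZVP//B3LYP-D3(BJ)/def2-SVP in the gas phase. Beside it stands a reaction energy in electronic energy between the separate, relaxed molecules of the two sides at B3LYP-D3(BJ)/def2-TZVP//B3LYP-D3(BJ)/def2-SVP in the gas phase that comes to 6.5 kcal/mol. Going from B3LYP-D3(BJ)/def2-SVP to B3LYP-D3(BJ)/def2-TZVP//B3LYP-D3(BJ)/def2-SVP, in electronic energy in the gas phase, moves the barrier, counted from the reactant at its lowest located minimum, by 0.3 kcal/mol, which counts as about the same.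

Now a second functional, on the basis set I began with. I read a barrier of 15.6 kcal/mol in electronic energy above the reactant at its lowest located minimum at PBE0-D3(BJ)/def2-SVP//B3LYP-D3(BJ)/def2-SVP in the gas phase. I write down a reaction energy in electronic energy between the separate, relaxed molecules of the two sides at PBE0-D3(BJ)/def2-SVP//B3LYP-D3(BJ)/def2-SVP in the gas phase that comes to 6.4 kcal/mol. Going from B3LYP-D3(BJ)/def2-SVP to PBE0-D3(BJ)/def2-SVP//B3LYP-D3(BJ)/def2-SVP, in electronic energy in the gas phase, lowers the barrier, counted from the reactant at its lowest located minimum, by 2.1 kcal/mol.

Then the third functional, taken through three basis sets in turn. I begin with the basis set of the geometry. Here the step carries a barrier of 17.7 kcal/mol in electronic energy above the reactant at its lowest located minimum at ωB97X-D/def2-SVP//B3LYP-D3(BJ)/def2-SVP in the gas phase. The two sides show a reaction energy in electronic energy between the separate, relaxed molecules of the two sides at ωB97X-D/def2-SVP//B3LYP-D3(BJ)/def2-SVP in the gas phase that comes to 6.0 kcal/mol. Going from B3LYP-D3(BJ)/def2-SVP to ωB97X-D/def2-SVP//B3LYP-D3(BJ)/def2-SVP, in electronic energy in the gas phase, moves the barrier, counted from the reactant at its lowest located minimum, by 0.0 kcal/mol, which counts as about the same.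

On to the next basis set. I note a barrier of 17.7 kcal/mol in electronic energy above the reactant at its lowest located minimum at ωB97X-D/def2-TZVP//B3LYP-D3(BJ)/def2-SVP in the gas phase. Its partner is a reaction energy in electronic energy between the separate, relaxed molecules of the two sides at ωB97X-D/def2-TZVP//B3LYP-D3(BJ)/def2-SVP in the gas phase that comes to 6.0 kcal/mol. Going from B3LYP-D3(BJ)/def2-SVP to ωB97X-D/def2-TZVP//B3LYP-D3(BJ)/def2-SVP, in electronic energy in the gas phase, moves the barrier, counted from the reactant at its lowest located minimum, by 0.0 kcal/mol, which counts as about the same.

One basis set remains. The step now takes a barrier of 18.1 kcal/mol in electronic energy above the reactant at its lowest located minimum at ωB97X-D/6-311+G(d,p)//B3LYP-D3(BJ)/def2-SVP in the gas phase. With it comes a reaction energy in electronic energy between the separate, relaxed molecules of the two sides at ωB97X-D/6-311+G(d,p)//B3LYP-D3(BJ)/def2-SVP in the gas phase that comes to 5.5 kcal/mol. Going from B3LYP-D3(BJ)/def2-SVP to ωB97X-D/6-311+G(d,p)//B3LYP-D3(BJ)/def2-SVP, in electronic energy in the gas phase, moves the barrier, counted from the reactant at its lowest located minimum, by 0.3 kcal/mol, which counts as about the same.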